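We begin at the reactant end of the path, before any bond has started to change, with the reaction as drawn: `FC(F)(F)[C:1]1=[C:2](Br)[CH2:5][C:3](=[O:6])[CH2:8]1>>[O+:6]#[C-:3].FC(F)(F)[C:1]([C:2](Br)=[CH2:5])=[CH2:8]`.

What is the starting molecule? The reactant `[O:6]=[C:3]1[CH2:5][C:2](Br)=[C:1](C(F)(F)F)[CH2:8]1` is a five-membered cyclic ketone with one double bond in its ring. Walking round that ring by label: C3 is the carbonyl carbon and carries O6; C5 links C3 to C2; C2 is doubly bonded to C1; C8 links C1 back to C3.

What stands at the other end? There are two molecules: `[C-:3]#[O+:6]`, carbon monoxide, which holds C3 and O6, and `[CH2:5]=[C:2](Br)[C:1](=[CH2:8])C(F)(F)F`, an open-chain diene, which holds C1, C2, C5 and C8.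

As drawn, from left to right, this step is a cheletropic loss of carbon monoxide from a cyclic ketone to a diene.

Which bonds break? Two do. C5-C3 breaks and C8-C3 breaks. These are the two single bonds that tie the carbonyl carbon into the ring, one on each side of it. No bond forms between atoms that were apart in the reactant.

What becomes of the bonds that stay? C5-C2 rises to a double bond. C1-C8 rises to a double bond. C2-C1 drops to a single bond. The chain of the diene runs from C5 through C2 and C1 to C8, with its single bond at the centre. C3-O6 is a double bond in the ketone and a triple bond in carbon monoxide, which is drawn with a formal negative charge on C3 and a formal positive charge on O6.

What sits on the reacting atoms? C1 carries a trifluoromethyl group and C2 carries a bromine atom. The bonds that hold these two groups stay as drawn on both sides of the reaction. C5 and C8 each carry two hydrogens: they are methylene groups in the ketone and methylene ends in the diene. C3 carries no hydrogen.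

Are the surroundings of the two breaking bonds alike? Each runs from a methylene carbon to the one carbonyl carbon, but the neighbours differ. C5 stands next to C2, the carbon with the bromine atom. C8 stands next to C1, the carbon with the trifluoromethyl group. In the diene these two groups sit on the neighbouring inner carbons.

How far along its path does the saddle point of this step lie, and where does that stand among its like?

Counted from the minimum at the reactant end of the path, the energies are electronic, at B3LYP-D3(BJ)/def2-SVP in the gas phase; how far a bond has come is measured by the share made of its change in Wiberg bond order from end to end of the path. This step's barrier is 55.1 kcal/mol and its reaction energy +29.5 kcal/mol. The saddle point has C5-C3 at 2.16 Å (bond order 0.38) and C8-C3 at 2.11 Å (bond order 0.41). The 333 steps of its class, computed alike, have a median of 58% for how far the two breaking bonds have come at the saddle point, and eight of ten lie between 56% and 60%; here it is 59% on the mean: this step lies at the upper edge of that span, within a point of its end. These steps split at their median reaction energy, +28.4 kcal/mol: the less uphill half has its saddle points at a median of 57%, the other half at 58%: within a point of each other: in this class the two halves do not part; this step is of the more uphill half. Three classes, computed alike and ordered by their median reaction energies, each with that median and, behind it, the median of how far the bonds have come at its saddle points: a 1,3-dipolar cycloaddition of an azomethine imine to an alkene, 120 steps: -37.5 kcal/mol, 31%; a [2+2] cycloaddition of a ketene with a carbonyl compound to a beta-lactone, 342 steps: -30.7 kcal/mol, 34%; this step's class, 333 steps: +28.4 kcal/mol, 58%. On a next step of this step's class allow for 2 points to either side of the class's median: eight of ten or more of its steps lie within that. This step's reaction energy is better taken from ωB97M-V/def2-TZVP, which on the same geometries gives +24.6 kcal/mol. At ωB97M-V/def2-TZVP the median reaction energy for this step's class would be about +24 kcal/mol in place of +28.4 kcal/mol.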